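`[Ni:4](<-[P:6](C(C)(C)C)(c1c(-c2ccccc2)cccc1)C(C)(C)C)([CH2:1][CH2:5]c1c(c(ccc1)F)CSc1nc2c(cccc2)o1)[Cl:3]`

On both sides of the step the benzene ring on C5 carries a fluorine and a methylene, and that methylene leads through sulfur to a benzoxazole, a benzene ring fused to a ring of carbon, nitrogen and oxygen. The drawing changes nothing in this side chain. The step runs as follows: `[Ni:4](<-[P:6](C(C)(C)C)(c1c(-c2ccccc2)cccc1)C(C)(C)C)([CH2:1][CH2:5]c1c(c(ccc1)F)CSc1nc2c(cccc2)o1)[Cl:3]>>[NiH:4]<-1([Cl:3])(<-[P:6](C(C)(C)C)(c2ccccc2-c2ccccc2)C(C)(C)C)<-[CH:5](c2c(c(ccc2)F)CSc2nc3ccccc3o2)=[CH2:1]1`. Arrows mark ligand atoms that lend electrons to the metal, and arrows from neighbouring carbons stand together for one side-on hold. The change drawn is a beta-hydride elimination at nickel. In the starting complex Ni4 carries a biphenylyl di-tert-butylphosphine and chloride. OrbMol v2 (a neural network potential) supplied both energies and geometries. The chain on the metal runs from C1, attached to Ni4, to C5, which bears the aryl ring and H5. By the drawing, Ni4-H5 forms, and C5-H5 breaks; C5 joins Ni4 as part of the bound alkene.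

Several matters stay open at this stage. Does the metal already touch H5 when the step begins? Though it is not drawn, at the start H5 and C5 are already held by Ni4, an agostic contact. Which groups lie opposite each other on Ni4, and does the step rearrange them? On Ni4, C1 lies opposite P6 at the start and the former H5 opposite Cl3 at the end, and no rearranged form was computed.

The shape at the three points comes next. How does the distance from Ni4 to H5 develop? In the starting form Ni4-H5 is 1.63 Å, at the top of the barrier 1.44 Å, in the final form 1.44 Å. How firmly is H5 still attached to its carbon? C5-H5 is 1.22 Å in the starting form. The saddle-point length of C5-H5 is left out, as the method fixes it less well. How does C5 sit relative to the metal? Ni4-C5 is 2.15 Å in the starting form. In the starting form the angle C5-H5-Ni4 measures 97°. What happens along the chain that becomes the alkene? In the starting form C1-C5 is 1.47 Å, at the top of the barrier 1.39 Å, in the final form 1.35 Å. Ni4-C1 moves from 1.88 Å in the starting form to 2.02 Å at the top of the barrier. What happens to the ligands that stay on the metal? In the starting form Ni4-P6 is 2.32 Å, at the top of the barrier 2.23 Å, in the final form 2.17 Å. Ni4-Cl3 is 2.19 Å in the starting form, 2.23 Å at the top of the barrier and 2.25 Å in the final form.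

The energies come last. OrbMol v2 approximates ωB97M-V/def2-TZVPD, and a small network trained at this level on like steps corrected its electronic energies. Which spin state applies? All three points were computed with paired spins, as a singlet. The scale is gas-phase electronic energy, from the starting minimum. The step passes through a saddle point 4.0 kcal/mol above the start. The barrier comes from a single initial conformer. The end lies 2.5 kcal/mol above the start. One barrier of the step, forward or back, is near the method's error. Electronic energies hold no zero-point energy, while a hydrogen moves in this step. How much room does the way back leave? Counting zero-point energy, less than one kcal/mol is left of the reverse barrier.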